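Look at this one with me, and start with the drawing: `COC(=O)[CH:2]=[N+:5]=[N-:6].COC(OC)[C:1]#[CH:4]>>COC(=O)[C@@H:2]1[N:5]=[N:6][C:1](C(OC)OC)=[CH:4]1`. What sits on the reacting atoms? In `COC(=O)[CH:2]=[N+:5]=[N-:6]`, C2 carries one hydrogen and the ester group, and it is bound to N5, which is bound to N6. In `[CH:4]#[C:1]C(OC)OC`, C1 carries a carbon with two methoxy groups, while C4 carries only a hydrogen. What has to change? C2-C4 and N6-C1 form, and that closes the five-membered ring of `COC(=O)[C@H:2]1[CH:4]=[C:1](C(OC)OC)[N:6]=[N:5]1`. C2-N5 drops to a single bond, and C4-C1 drops to a double bond.

As drawn, from left to right, this step is a 1,3-dipolar cycloaddition of a diazo compound to an alkyne.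

What would you expect from these structures alone? The forecaster reasoned that the ester group on C2 would pull electron density out of the dipole. It reasoned that the empty orbital of the dipole and the filled orbital of the alkyne would carry the main interaction. The forecaster thought the acetal on C1 would be mostly a spectator and would leave the alkyne weakly activated. The forecaster expected nothing unusual in the barrier for a diazo addition to a simple alkyne. For the product the forecaster reasoned that two pi bonds would be traded for two sigma bonds. It mistook the diazo linkage for a stretched one, though a diazo N-N bond is in fact shorter than an azo bond, and expected it to become a normal azo double bond. The forecaster concluded that this change should release energy.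

Now you need a convention: unless something else is named, an energy here is an electronic energy at ωB97M-V/def2-TZVP on geometries from B3LYP-D3(BJ)/def2-SVP in the gas phase and a barrier is counted from the separated molecules. In the saddle point the reacting atoms form a ring of five atoms, and the ester carbonyl on C2 is s-trans.

How high is that saddle point? The calculation arrives at a barrier that comes to 17.4 kcal/mol above the separated molecules, in electronic energy at ωB97M-V/def2-TZVP//B3LYP-D3(BJ)/def2-SVP in the gas phase. The blind forecast of 16.0 kcal/mol for the barrier in electronic energy above the separated molecules at ωB97M-V/def2-TZVP//B3LYP-D3(BJ)/def2-SVP in the gas phase lies 1.4 kcal/mol under the calculated value and counts as a hit.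

But which barrier do you mean? Bring in the zero-point energy and you have a barrier that comes to 18.2 kcal/mol above the separated molecules, in electronic energy with zero-point energy at ωB97M-V/def2-TZVP//B3LYP-D3(BJ)/def2-SVP in the gas phase. And enthalpy? There you find a barrier that comes to 17.9 kcal/mol above the separated molecules, in enthalpy at ωB97M-V/def2-TZVP//B3LYP-D3(BJ)/def2-SVP in the gas phase. Free energy comes next, with a barrier that comes to 30.4 kcal/mol above the separated molecules, in free energy (harmonic, 1 atm) at ωB97M-V/def2-TZVP//B3LYP-D3(BJ)/def2-SVP in the gas phase. Treat the low modes differently and you meet a barrier that comes to 31.8 kcal/mol above the separated molecules, in free energy (low modes after Grimme, 1 atm) at ωB97M-V/def2-TZVP//B3LYP-D3(BJ)/def2-SVP in the gas phase.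

What remains? A standard state fixes the reference concentration at which each dissolved species is counted in a free energy. Change it, and the harmonic route gives a barrier that comes to 28.5 kcal/mol above the separated molecules, in free energy (harmonic, 1 M) at ωB97M-V/def2-TZVP//B3LYP-D3(BJ)/def2-SVP in the gas phase. The low-mode route then gives a barrier that comes to 29.9 kcal/mol above the separated molecules, in free energy (low modes after Grimme, 1 M) at ωB97M-V/def2-TZVP//B3LYP-D3(BJ)/def2-SVP in the gas phase.

Now hold the structures still and change the method. Keeping the structures of the saddle point and of the minima on both sides as B3LYP-D3(BJ)/def2-SVP gave them, the barrier in electronic energy above the separated molecules in the gas phase is 13.8 kcal/mol at B3LYP-D3(BJ)/def2-SVP, 18.6 kcal/mol at B3LYP/6-31G(d), 16.5 kcal/mol at B3LYP-D3(BJ)/def2-TZVP, 12.9 kcal/mol at PBE0-D3(BJ)/def2-SVP and 17.4 kcal/mol at ωB97M-V/def2-TZVP. Compare each with the level that made the geometries. To begin with, from B3LYP-D3(BJ)/def2-SVP to B3LYP/6-31G(d)//B3LYP-D3(BJ)/def2-SVP the barrier, counted from the separated molecules, rises by 4.8 kcal/mol; both barriers are in electronic energy in the gas phase. Next, from B3LYP-D3(BJ)/def2-SVP to B3LYP-D3(BJ)/def2-TZVP//B3LYP-D3(BJ)/def2-SVP the barrier, counted from the separated molecules, rises by 2.7 kcal/mol; both barriers are in electronic energy in the gas phase. Finally, from B3LYP-D3(BJ)/def2-SVP to PBE0-D3(BJ)/def2-SVP//B3LYP-D3(BJ)/def2-SVP the barrier, counted from the separated molecules, moves by 0.9 kcal/mol: the two values count as about the same; both barriers are in electronic energy in the gas phase.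

Where does the step lead? The path shows a reaction energy of -38.0 kcal/mol between the minima at the two ends of the path, in electronic energy at B3LYP-D3(BJ)/def2-SVP in the gas phase. It also shows a reaction energy of -42.5 kcal/mol between the minima at the two ends of the path, in electronic energy at ωB97M-V/def2-TZVP//B3LYP-D3(BJ)/def2-SVP in the gas phase. The calculation has a reaction energy of -49.4 kcal/mol between the separate, relaxed molecules of the two sides, in electronic energy at ωB97M-V/def2-TZVP//B3LYP-D3(BJ)/def2-SVP in the gas phase. The blind forecast of -46.0 kcal/mol for the reaction energy in electronic energy between the separate, relaxed molecules of the two sides at ωB97M-V/def2-TZVP//B3LYP-D3(BJ)/def2-SVP in the gas phase lies 3.4 kcal/mol over the calculated value.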